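`C[N-:1][N+:2]#[C:8]C(F)(F)F.C/[CH:5]=[CH:3]/C=O>>C[N:1]1[N:2]=[C:8](C(F)(F)F)[C@@H:5](C)[C@@H:3]1C=O`

`C[N-:1][N+:2]#[C:8]C(F)(F)F.C/[CH:5]=[CH:3]/C>>C[N:1]1[N:2]=[C:8](C(F)(F)F)[C@@H:5](C)[C@@H:3]1C`

As drawn, from left to right, either reaction is a 1,3-dipolar cycloaddition of a nitrile imine to an alkene.

The single change between the two structures stands on C3: the formyl member carries a formyl group on that carbon, the methyl member a methyl group. The rest of the two drawings is the same. The nitrile imine has a methyl group on N1, which bears the negative formal charge; N2 bears the positive formal charge and is joined by a triple bond to C8, and C8 carries a trifluoromethyl group. The alkene partner is drawn as the trans isomer, with a double bond between C5 and C3 and a methyl group on C5; it is an aldehyde in the formyl member and a hydrocarbon in the methyl member. In both reactions two bonds form, C8-C5 and N1-C3. C5-C3 drops to a single bond, and no bond breaks as drawn. The varied group sits directly on a reacting atom, C3, the atom that gains the new bond to N1. Each product is a ring of five atoms, N1, N2, C8, C5 and C3, with a double bond between N2 and C8. The trifluoromethyl group stays on C8, N1 keeps its methyl group, C5 keeps its methyl group, and C3 keeps the varied group.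

Both members' barriers are counted from the separated molecules; a gap is called only where it is larger than 1.0 kcal/mol; the energies at both levels rest on the geometries optimised at B3LYP-D3(BJ)/def2-SVP; the barriers are given in electronic energy, in the gas phase.

The formyl member comes to a barrier of 6.7 kcal/mol at M06-2X/def2-TZVP, the methyl member to one of 9.0 kcal/mol; the gap is 2.3 kcal/mol, and the lower barrier is the formyl member's.

At ωB97M-V/def2-TZVP the barrier is 5.2 kcal/mol for the formyl member and 7.3 kcal/mol for the methyl member, a gap of 2.1 kcal/mol with the formyl member as the lower.

Between M06-2X/def2-TZVP and ωB97M-V/def2-TZVP the two barriers move by -1.5 kcal/mol (the formyl member) and -1.7 kcal/mol (the methyl member); the methyl member's barrier less the formyl member's makes a gap of +2.3 kcal/mol before the change and of +2.1 kcal/mol after, a move of 0.2 kcal/mol.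

Among 115 counted pairs that 134 reactions of the class form, the sizes of the moves have these medians: 1.4 kcal/mol for a barrier, 0.2 kcal/mol for a gap; for eight of ten gaps the move is 0.4 kcal/mol or less; 83 of the pairs have a gap that is called at M06-2X/def2-TZVP: at ωB97M-V/def2-TZVP the order is kept in 81 of these, turned round in none and too close to call in 2; this pair is one of those counted.

With a further pair of the class in view, what the gap is at M06-2X/def2-TZVP serves as the estimate at ωB97M-V/def2-TZVP, and eight of ten stay within 0.4 kcal/mol of that; against a gap's 0.2 kcal/mol, a barrier's own median move is 1.4 kcal/mol: twice as much or more; these numbers are on the change of level alone, not on how true either level is.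

This pair's own move of the gap, 0.2 kcal/mol, lies within the 0.4 kcal/mol that covers eight cases of ten; the order of the two holds, with the formyl member the lower at M06-2X/def2-TZVP as at ωB97M-V/def2-TZVP.

How often such an estimate holds was counted on some computed cases of the class; for further cases it may hold less often.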